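On seeing `C=CN(C)O` and `N=C=O` side by side, the forecaster thought of a group transfer through a ring of the reacting atoms. The drawn reaction is `C[N:2](O)[CH:4]=[CH2:3].[O:1]=[C:8]=[NH:6]>>[CH:3]#[CH:4].C[N:2](O)[C:8](=[O:1])[NH2:6]`. Between the two sides N2-C8 forms, N6-H3 forms, H3-C3 breaks and N2-C4 breaks. The products are `C#C` and `CN(O)C(N)=O`.

What did the forecaster expect the step to cost? The forecaster reasoned that the hydrogen to be handed over is a vinylic one, strongly bound on a carbon that has no acidifying neighbour. It reasoned that removing this hydrogen while a triple bond is built would force the carbon framework into a bent, partly acetylenic arrangement. The forecaster judged N2 to be a weak nucleophile toward the isocyanate carbon, because N2 carries a hydroxyl group and a methyl group. The new bond from N2 was therefore expected to give limited help at the saddle point. From these two points the forecaster expected a high barrier.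

Where did the forecaster expect the transition state to lie? The forecaster thought that the gain from the stable urea would be spent on the emerging alkyne. The transition state should then be late, with the breaking bonds considerably stretched.

What did it expect for the two breaking bonds? The forecaster pictured H3 as about evenly shared between its two partners, though already well removed from C3. The forecaster argued that N2-C4 would break with more reluctance, because the alkyne character should develop first. It expected N2-C4 to be the more stretched of the two.

The RGD1 data set reports no path followed from this saddle point at a DFT level; it assigned the saddle point to this reaction with a trained classifier. The saddle point and the energies are the set's: electronic energies at B3LYP-D3/TZVP in the gas phase, each side as the set optimised it, each molecule on its own. Ours, at B3LYP-D3(BJ)/def2-SVP on the set's geometries, are the bond orders (Wiberg, IAO basis) and the IAO charges.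

What does the saddle point look like? The reacting atoms form a ring of six atoms. On the side of the hydrogen, the optimised structure has H3-C3 at 1.82 Å at the transition state. The forecast of 1.45 Å for H3-C3 was 0.37 Å too short. The hydrogen's new partner is N6, and the same structure shows N6-H3 at 1.07 Å. H3 thus lies further toward N6 than in the forecaster's picture of about even sharing.

And the bond from nitrogen to the vinyl carbon? The calculation finds N2-C4 at 1.81 Å. On this length, the forecast of 2.00 Å for N2-C4 was 0.19 Å too long. The new bond of the same nitrogen appears as N2-C8 at 1.50 Å.

How far has each bond changed at the saddle point? For the hydrogen's two bonds, H3-C3 has made 81% of its change in bond order, and N6-H3 has made 78% of its change in bond order. For the two bonds of N2, N2-C8 has made 76% of its change in bond order, and N2-C4 has made 52% of its change in bond order. The bond order of N2-C4 at the transition state, 0.54, is larger than that of H3-C3, 0.18. H3-C3 is further along than N2-C4 at the transition state. The forecast that N2-C4 would be the more stretched of these bonds does not hold. The carbon pair that becomes the alkyne is described by C4-C3 with a bond order of 2.29 at the transition state. Over the set of four, the four forming and breaking bonds have made 72% of their change in bond order on average. As to where the saddle point lies, the blind forecast that the transition state would be late holds: this is a late transition state.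

How do the two sides compare in energy? The computed energies yield a reaction energy that comes to 17.8 kcal/mol. For the way back there is a reverse barrier above the separate products that comes to 28.1 kcal/mol.

How high is the climb in the forward direction? The saddle point stands at a barrier of 45.9 kcal/mol above the separate reactants. The blind forecast of 48.0 kcal/mol for the barrier was 2.1 kcal/mol too high.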